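In `CO[c:5]1[cH:9][cH:2]o[cH:6]1` the methoxy group stands on C5, and C5 is bonded to C6, one of the two ring carbons beside the ring oxygen. The other such carbon, C2, carries a hydrogen and is joined to C9. In `[O:3]=[CH:7]Cc1cccc(Cl)c1` the aldehyde carbon C7 bears O3 and a methylene that leads to the chlorophenyl ring.

Drawn whole, the step is `CO[c:5]1[cH:9][cH:2]o[cH:6]1.Clc1cccc(C[CH:7]=[O:3])c1>>CO[C:5]1=[CH:9][C@H:2]2O[C@@H:6]1[O:3][C@H:7]2Cc1cccc(Cl)c1`.

As drawn, from left to right, this step is a hetero-Diels-Alder reaction of a diene with a heterodienophile.

The new bonds are C2-C7 and C6-O3. C7-O3 drops to a single bond and C9-C5 rises to a double bond.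

What should such a pair cost and return? The forecaster reasoned that the methoxy group should make the furan ring a better donor toward the carbonyl. It reasoned that the aldehyde should be weakly activated, with the chloroaryl group cut off from the carbonyl by a methylene. The furan was expected to pay for the ring stabilisation it gives up on the way to the transition state. The forecaster thought that this same loss and the strong carbonyl pi bond would hold back the energy released. The forecaster reasoned that two strong new sigma bonds and the acetal carbon at C6 would push the other way.

How high is the climb? Unless something else is named, an energy here is an electronic energy at ωB97M-V/def2-TZVP on geometries from B3LYP-D3(BJ)/def2-SVP in the gas phase and a barrier is counted from the separated molecules. The calculation gives a barrier of 22.0 kcal/mol at ωB97M-V/def2-TZVP//B3LYP-D3(BJ)/def2-SVP in the gas phase, in electronic energy, above the separated molecules. The blind forecast of 24.0 kcal/mol for the barrier in electronic energy above the separated molecules at ωB97M-V/def2-TZVP//B3LYP-D3(BJ)/def2-SVP in the gas phase was 2.0 kcal/mol too high, which counts as a hit.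

What becomes of that figure in other kinds of energy? Zero-point energy comes in at the next stage, with a barrier of 24.0 kcal/mol at ωB97M-V/def2-TZVP//B3LYP-D3(BJ)/def2-SVP in the gas phase, in electronic energy with zero-point energy, above the separated molecules. Enthalpy brings a barrier of 23.0 kcal/mol at ωB97M-V/def2-TZVP//B3LYP-D3(BJ)/def2-SVP in the gas phase, in enthalpy, above the separated molecules. Free energy brings a barrier of 39.2 kcal/mol at ωB97M-V/def2-TZVP//B3LYP-D3(BJ)/def2-SVP in the gas phase, in free energy (harmonic, 1 atm), above the separated molecules.

The standard state of a free energy is the pressure or concentration at which every species is taken to stand, and for dissolved molecules it is a fixed concentration of the solute. The treatment of low modes and the change of standard state both enter in a barrier of 37.5 kcal/mol at ωB97M-V/def2-TZVP//B3LYP-D3(BJ)/def2-SVP in the gas phase, in free energy (low modes after Grimme, 1 M), above the separated molecules.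

Which method is used is the next question. Keeping the structures of the saddle point and of the minima on both sides as B3LYP-D3(BJ)/def2-SVP gave them, the barrier in electronic energy above the separated molecules in the gas phase is 17.4 kcal/mol at B3LYP-D3(BJ)/def2-SVP, 28.8 kcal/mol at B3LYP/6-31G(d), 16.7 kcal/mol at B3LYP-D3(BJ)/6-31G(d), 19.2 kcal/mol at M06-2X/6-31G(d) and 22.0 kcal/mol at ωB97M-V/def2-TZVP.

The medium comes last. At B3LYP-D3(BJ)/def2-SVP, in electronic energy, a conductor-like polarizable continuum model of acetonitrile in place of the gas phase raises the barrier, counted from the separated molecules, by 1.4 kcal/mol.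

Where does the step lead? The path closes with a reaction energy of 5.2 kcal/mol at ωB97M-V/def2-TZVP//B3LYP-D3(BJ)/def2-SVP in the gas phase, in electronic energy, between the minima at the two ends of the path. The two sides show a reaction energy of -4.4 kcal/mol at ωB97M-V/def2-TZVP//B3LYP-D3(BJ)/def2-SVP in the gas phase, in electronic energy, between the separate, relaxed molecules of the two sides. The blind forecast of -9.0 kcal/mol for the reaction energy in electronic energy between the separate, relaxed molecules of the two sides at ωB97M-V/def2-TZVP//B3LYP-D3(BJ)/def2-SVP in the gas phase was 4.6 kcal/mol too low.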